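The bonds to be made and broken can be read from the labels of the reaction as drawn: `O=[C:3]=[CH:5]F.O=[C:1]=[CH:9]F>>O=[C:3]1[C@@H:5](F)[C:1](=O)[C@@H:9]1F`

The step drawn here, read from left to right, is a [2+2] cycloaddition of two ketenes to a cyclobutane-1,3-dione.

Which bonds are new? C5-C1 forms, and C3-C9 forms. Each of them joins an atom of one molecule to an atom of the other: C3 and C5 belong to `O=[C:3]=[CH:5]F`, and C1 and C9 belong to `O=[C:1]=[CH:9]F`.

Which bonds are broken? As drawn, no bond breaks outright. C5-C3 drops to a single bond, and C9-C1 drops to a single bond, so each pair of atoms stays linked.

What are the two molecules? They are the same compound, labelled apart. Each is a chain of oxygen, central carbon and end carbon, held by two adjacent double bonds. In the first molecule, C3 is the central carbon, doubly bonded to oxygen and to C5. In the second, C1 has that place, doubly bonded to oxygen and to C9.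

What sits at the end carbons? C5 bears one hydrogen and one fluorine, and C9 bears the same pair.

Which end meets which? The central carbon of each molecule bonds to the fluorine-bearing carbon of the other. C1 and C3 form no bond to each other, and neither do C5 and C9.

What is new in the product? A ring of four carbons has closed, running C3, C5, C1, C9. C3 and C1 are now ring carbonyl carbons, each with its oxygen and two ring neighbours. C5 and C9 each bear hydrogen, fluorine and two ring neighbours, with a configuration drawn at each.

Both barriers count from the separated molecules, at B3LYP-D3(BJ)/def2-SVP, with geometries and harmonic frequencies of that level, as ideal gases at 298.15 K and 1 atm each; in this class two molecules meet at the saddle point. A Gibbs free energy of activation adds to the electronic barrier the changes in zero-point energy, thermal enthalpy and, times minus the temperature, entropy. The barrier goes from 4.7 kcal/mol in electronic energy to 17.4 kcal/mol in free energy: by +12.7 kcal/mol. The entropy term alone comes to +12.1 kcal/mol: at the saddle point two molecules move as one unit, and free motion has turned into vibration. In the 99 reactions counted for this class the median correction is +13.8 kcal/mol, four in five from +12.9 kcal/mol to +14.7 kcal/mol; here it lies under that range. For a further reaction of the class: its electronic barrier plus 13.8 kcal/mol, margin 0.9 kcal/mol: enough in at least four of five counted reactions. Here: 4.7 kcal/mol plus 13.8 kcal/mol makes 18.5 kcal/mol, against 17.4 kcal/mol computed: 1.1 kcal/mol apart, outside the margin.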